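The bonds to be made and broken are named by the atom labels of the reaction `CC(=O)[N-:3][N+:8](C)=[CH2:5].Brc1ccc([C:4]#[CH:6])cc1>>CC(=O)[N:3]1[N:8](C)[CH2:5][CH:6]=[C:4]1c1ccc(Br)cc1`. The step drawn here, read from left to right, is a 1,3-dipolar cycloaddition of an azomethine imine to an alkyne. Two bonds form, C5-C6 and N3-C4, and none breaks. The azomethine imine `[CH2:5]=[N+:8](C)[N-:3]C(C)=O` is an open chain with two bonded nitrogens: N3 carries the formal negative charge and an acetyl group, and N8 carries the formal positive charge and a methyl group. N8 is double-bonded to C5, a methylene end with two hydrogens. The alkyne `[CH:6]#[C:4]c1ccc(Br)cc1` is terminal: C6 bears one hydrogen, and C4 bears a para-bromophenyl group. In the new bond C5-C6, the methylene end of the one partner joins the hydrogen-bearing alkyne carbon of the other; in the new bond N3-C4, the acetyl-bearing nitrogen joins the aryl-bearing alkyne carbon. C5-N8 drops to a single bond. The triple bond C6-C4 drops to a double bond. The product `CC(=O)[N:3]1[C:4](c2ccc(Br)cc2)=[CH:6][CH2:5][N:8]1C` is a neutral five-membered ring of N3, N8, C5, C6 and C4, in that order, with both formal charges gone. C4 is then an alkene carbon carrying N3, the aryl ring and C6, and C5 is a ring methylene between N8 and C6. Nothing was optimised in a solvent model: the gas-phase geometries are kept, and the energy in such a model is computed on them as they are; every barrier here is an electronic energy at B3LYP-D3(BJ)/def2-SVP; every barrier is taken from the separated molecules. For this step the calculation gives a barrier of 5.5 kcal/mol in the gas phase and of 6.6 kcal/mol in a conductor-like polarizable continuum model of toluene: the change of medium shifts the barrier by +1.1 kcal/mol. Across the 187 steps counted in this class, a median shift of +1.7 kcal/mol is found, and a span of +1.0 kcal/mol to +3.0 kcal/mol for eight of ten; this step belongs to those counted and lies within that span. If a further step of this class is in question, the barrier in the gas phase plus 1.7 kcal/mol serves as the estimate of the one in the conductor-like model of toluene, plus or minus 1.3 kcal/mol (so far does the span reach from its median); that margin is on the change of medium alone; with 1.3 kcal/mol of margin on 1.7 kcal/mol, eight cases of ten share the sign of the shift, while its size runs from +1.0 kcal/mol to +3.0 kcal/mol. With this step's own numbers the rule reads 5.5 kcal/mol plus 1.7 kcal/mol, or 7.2 kcal/mol, while the conductor-like model of toluene gives 6.6 kcal/mol, a distance of 0.6 kcal/mol, inside the margin; without the 1.7 kcal/mol of the rule the gap is 1.1 kcal/mol.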